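A: Across this step every bond stays in place, and the start and the end share one drawing. Take `Cc1c(cc(OC)c[c:4]1[NH:6][C:3](=[O:7])[C:1]1[C@@H](CC(=O)N[CH:2]=1)c1ccc(F)cc1)C`, case A. Beside it put `S1Cc2s[c:14]([NH:8][C:13](=[O:11])[CH2:12][C@@H]3C(N/C(S3)=N/[H])=O)[c:10](C(=O)[O:9]CC)c2CC1`, case B. Behind both energies and geometries stands OrbMol v2, which is a neural network potential.

B: Both drawings hold the same unit at the moving part. C3 carries O7, N6 and C1, and C13 carries O11, N8 and C12. Each nitrogen bears one hydrogen and one ring carbon.

A: The step, each time, is a turn around the carbon-nitrogen bond of an N-aryl amide.

B: What differs at that unit?

A: C1 belongs to a six-membered ring containing nitrogen and carries a ring double bond to C2, whereas C12 is a chain methylene leading to a five-membered ring with sulfur and nitrogen. C4 sits in a benzene ring with a methoxy group and two methyl groups. C14 sits in a thiophene ring, and its neighbour C10 carries an ethyl ester, with O9 as the oxygen joined to the ethyl group.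

B: These molecules differ in more than the groups next to the axis. Case A also has a fluorophenyl ring, and case B a further sulfur in a fused six-membered ring.

A: How does case A move?

B: In the starting form H6 of case A stands on the side of O7, and in the final form C4 does. In the starting form the torsion angle O7-C3-N6-H6 of case A is about 0°, at the top of the barrier 70°, in the final form about -175°, and at the top of the barrier the torsion angle O7-C3-N6-C4 of case A comes to -66°; it is about -145° in the starting form and about 0° in the final form. At the top of the barrier H6 and C4 of case A straddle the carbonyl plane and lean toward O7. C3-N6 of case A moves from 1.38 Å through 1.44 Å at the top of the barrier to 1.37 Å, and the total of the bond angles around N6 of case A is 351° in the starting form, about 345° at the top of the barrier and 360° in the final form.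

A: A turn about C4-N6 of case A comes with the motion, and a turn about C3-C1 of case A comes with the motion. The departure from flat about C3-C1 of case A moves from about 10° through about 30° at the top of the barrier to about 20°. C3-O7 of case A moves from 1.22 Å through 1.21 Å at the top of the barrier to 1.22 Å, and C3-C1 of case A is 1.49 Å in the starting form, 1.48 Å at the top of the barrier and 1.50 Å in the final form.

B: What does that motion cost?

A: Barriers start from the first minimum, in gas-phase electronic energy. This rotation demands a climb of 13.2 kcal/mol to the saddle point for case A. Each barrier comes from one starting conformer only. The second minimum of case A sits 1.0 kcal/mol above the first, which leaves 12.2 kcal/mol for the reverse step of case A.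

B: And the thiophene amide?

A: The side of O11 of case B is held by C14 in the starting form and by H8 in the final form. The torsion angle O11-C13-N8-H8 of case B goes from about 180° in the starting form to 69° at the top of the barrier and to about 5° in the final form, and at the top of the barrier the torsion O11-C13-N8-C14 of case B comes to -64°; it is about 0° in the starting form and about 170° in the final form. At the top of the barrier both groups on N8 of case B lean toward O11, one on each face of the carbonyl plane.

B: C13-N8 of case B is 1.36 Å in the starting form, 1.44 Å at the top of the barrier and 1.37 Å in the final form, and at the top of the barrier the sum of the three bond angles at N8 of case B comes to about 345°; it is 360° in the starting form and 358° in the final form. C13-C12 of case B reads 1.50 Å at the top of the barrier, against 1.51 Å in the starting form and 1.51 Å in the final form. C14-N8 of case B turns as well on the way, and the tilt about C14-N8, counted from flat, of case B moves from about 0° through about 30° at the top of the barrier to about 65°.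

A: The second rotation takes a barrier of 18.2 kcal/mol for case B.

B: From case A to case B the barrier goes up by 5.0 kcal/mol. Counted from the start, the final form of case B is 3.7 kcal/mol higher, giving 14.5 kcal/mol for the reverse step of case B.

A: The potential was built to copy ωB97M-V in def2-TZVPD. And the ester oxygen O9 on C10?

B: H8···O9 of case B is 1.9 Å in the starting form, 1.9 Å at the top of the barrier and 3.0 Å in the final form. One transition state was computed per molecule, and others may exist.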